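The question is which bonds change in the step `C[NH:2][NH:8][CH:5](C)[CH2:1]C>>C/[N:2]=[NH+:8]/[CH-:5]C.C[CH3:1]` and what barrier it has. The reactant `C[CH2:1][CH:5](C)[NH:8][NH:2]C` is a hydrazine with no formal charge: N2 bears a methyl group and H2, N8 bears one hydrogen and C5, and C5 bears a methyl group, one hydrogen and the methylene carbon C1, whose own methyl group ends a chain of four carbon atoms. A carbon-hydrogen bond forms, a carbon-carbon bond breaks, a hydrogen-nitrogen bond breaks and a nitrogen-nitrogen single bond becomes a double bond: this step and the other members of its class, steps that start from one molecule, taken from a public data set and computed anew, share this pattern of bonds. The sorting looks at the changing bonds and at which of them share an atom, at nothing beyond in the molecule; the members hold up to 10 non-hydrogen atoms. The step splits this one molecule into two. H2 passes from nitrogen to carbon: the N2-H2 bond breaks and the C1-H2 bond forms. The C5-C1 bond breaks, which cuts the four-carbon chain in its middle. At the transition state the reacting atoms C1, H2, N2, N8 and C5 form a ring of five atoms. C1 departs with its methyl group and H2 as ethane, `C[CH3:1]`, which carries no formal charge. In the other product, `C[CH-:5]/[NH+:8]=[N:2]/C`, N8-N2 rises to a double bond. N2 now bears no hydrogen, N8 bears a formal positive charge, and C5 bears a formal negative charge in place of its bond to C1.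
Geometries from B3LYP-D3(BJ)/def2-SVP; on them electronic energies in the gas phase, barriers from the minimum at the reactant end of the path. +8.0 kcal/mol: by so much this step's barrier moves from B3LYP-D3(BJ)/def2-SVP, 67.0 kcal/mol, to ωB97M-V/def2-TZVP, 75.0 kcal/mol. Eight of ten of the 57 steps of its class computed alike show a move between +5.9 kcal/mol and +8.8 kcal/mol, with a median of +7.3 kcal/mol: this step lies inside that span. Take the barrier at B3LYP-D3(BJ)/def2-SVP of a next step computed alike and add the median of its class; the barrier at ωB97M-V/def2-TZVP should lie within 1.5 kcal/mol of that: in the class itself that held for eight of ten or more of the steps. Left as it stands, this step's 67.0 kcal/mol at B3LYP-D3(BJ)/def2-SVP lies 8.0 kcal/mol from its barrier at ωB97M-V/def2-TZVP; the sum with the median, 74.3 kcal/mol, is 0.7 kcal/mol off, within the allowance. This step belongs to the 57 steps counted.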